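Let us put both partners on the board and read what sits around the reacting atoms. Acetamide, `N[C:4](=O)[CH3:9]`, has a carbonyl carbon C4 that carries an oxygen, an amino group and the methyl carbon C9. The other partner, `[O:8]=[N:3][NH2:2]`, has a central nitrogen N3 that is double-bonded to O8 and single-bonded to the amino nitrogen N2. In the product, `N[C:4](=O)[N+:3]([O-:8])([NH2:2])[CH3:9]`, N3 is a quaternary nitrogen with a formal positive charge, and O8 has a formal negative one. Reading across, C4-N3 forms, C9-N3 forms, and C9-C4 breaks. N3 is thus inserted between the methyl group and the carbonyl carbon. C4, C9 and N3 make up a three-membered ring at the saddle point, and the nitrogen-oxygen bond lies outside that ring.

Now, what would someone say who had only these drawings? The forecaster reasoned that the amino group on C4 makes this carbon a poor electrophile, and that the lone pair on N3 is drawn toward O8 and so makes a weak nucleophile. It reasoned that the methyl carbon has nothing to stabilise it while it migrates. A strong carbon-carbon bond would have to be cleaved within a three-membered arrangement, so the forecaster expected a very large activation. The charge-separated product should lie well above the starting complex, and the forecaster therefore expected a late transition state. On the sequence, the forecaster argued that the migrating group must detach from C4 before it can attach to N3, so that C9-C4 would change before C9-N3. It pictured two stages through a single transition state: the attachment of N3 to C4 should come first and the methyl migration should follow.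

We turn to the calculation, with two conventions set down. For the energies: unless something else is named, an energy here is an electronic energy at B3LYP-D3(BJ)/def2-SVP in the gas phase, and a barrier is counted from the complex of the two partners. For the bonds: by bond order is meant the Wiberg bond order in the IAO basis, by charge the IAO charge.

We walk the path from the reactant end and watch the three sides of the triangle. Near the start of the stretch, at 24% of the stretch of the path in which the bonds change the electronic energy at B3LYP-D3(BJ)/def2-SVP in the gas phase is 36.7 kcal/mol above the complex of the two partners, with C9-N3 at 2.41 Å (bond order 0.02), C4-N3 at 1.87 Å (0.29), C9-C4 at 1.57 Å (0.93).

Next we look beyond the top, at where the methyl carbon stands between its old partner and its new one. There, at 75% of that stretch the energy is 65.3 kcal/mol, with C9-N3 at 2.14 Å (bond order 0.43), C4-N3 at 1.47 Å (0.86), C9-C4 at 2.23 Å (0.15).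

How high is the top between these two points? The path's own summit amounts to a barrier of 68.6 kcal/mol in electronic energy above the complex of the two partners at B3LYP-D3(BJ)/def2-SVP in the gas phase. Single points on the same geometries yield a barrier of 73.1 kcal/mol in electronic energy above the complex of the two partners at ωB97M-V/def2-TZVP//B3LYP-D3(BJ)/def2-SVP in the gas phase. As for the height, the blind forecast of 65.0 kcal/mol for the barrier in electronic energy above the complex of the two partners at B3LYP-D3(BJ)/def2-SVP in the gas phase came out 3.6 kcal/mol too low.

Where does that summit sit? The transition state comes at 64% of the stretch of the path in which the bonds change. The blind forecast that the transition state would be late holds: judged by how far the bond changes have come, the transition state is late.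

Now the methyl group's two bonds. The forecast that C9-C4 would change before C9-N3 along the path holds: along the path C9-N3 lags behind C9-C4.

That leaves the bond from N3 to the carbonyl carbon, and here along the path C4-N3 changes before C9-C4.

One question remains, the shape of the path as a whole: the blind forecast that the path would run in two stages does not hold: the path runs in one stage.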